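Two bonds have to be made in `C1C[N+:7]([O-:8])=[CH:6]C1.C[C:4](C(F)(F)F)=[CH2:9]>>C[C@:4]1(C(F)(F)F)[C@H:6]2CCC[N:7]2[O:8][CH2:9]1`, C6-C4 and O8-C9, while C6-N7 and C4-C9 each drop to a single bond. As drawn, from left to right, this step is a 1,3-dipolar cycloaddition of a nitrone to an alkene. The nitrone `[O-:8][N+:7]1=[CH:6]CCC1` is a five-membered ring of N7, C6 and three methylene carbons. N7 carries the formal positive charge and bears O8, which carries the formal negative charge. C6, doubly bonded to N7, holds one hydrogen and a ring methylene carbon. The alkene `[CH2:9]=[C:4](C)C(F)(F)F` has a methylene end, C9, and its other carbon, C4, bears a methyl group and a trifluoromethyl group. The new C6-C4 bond joins the ring carbon to the substituted alkene carbon, and the new O8-C9 bond joins the oxygen to the methylene end. In the product `C[C@@:4]1(C(F)(F)F)[CH2:9][O:8][N:7]2CCC[C@@H:6]21` a new five-membered ring runs through N7, O8, C9, C4 and C6, and it shares the C6-N7 bond with the ring of the nitrone. Neither N7 nor O8 carries a formal charge in the product. C4 and C6 are drawn there as stereocentres, and C4 has four carbon neighbours. The structures are the gas-phase ones throughout, and a solvent model is laid on them in single-point calculations; the zero of every barrier is the separated molecules; barriers are told in electronic energy, at B3LYP-D3(BJ)/def2-SVP. In the gas phase this step's barrier is 5.2 kcal/mol; in a conductor-like polarizable continuum model of toluene it is 7.4 kcal/mol, and the shift is +2.2 kcal/mol. Among the steps counted for the class, 489 in all, this change of medium moves the barrier by +1.6 kcal/mol in the median; +0.9 kcal/mol to +2.4 kcal/mol covers eight of ten steps; this step is one of the counted; it lies within that span. Should a further step of the class come up, the barrier in the gas phase plus 1.6 kcal/mol serves as the estimate of the one in the conductor-like model of toluene, plus or minus 0.8 kcal/mol, the farthest that the span runs from its median; the margin speaks of the shift alone and leaves open whether the continuum model is right. This step's barrier by the rule is 5.2 kcal/mol plus 1.6 kcal/mol, which is 6.8 kcal/mol; in the conductor-like model of toluene the calculation finds 7.4 kcal/mol; the gap, 0.6 kcal/mol, lies inside the margin; without the 1.6 kcal/mol of the rule the gap is 2.2 kcal/mol.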